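Question: for `C[CH:5]=[CH2:6].O[N@H+:3]([O-:1])[CH3:4]>>C[CH:5]([CH2:6][O:1][NH:3]O)[CH3:4]`, follow the bond changes along the computed path and state where the transition state lies, in which order the bonds change and how high the barrier is.

Start with the drawn structures. The alkene `[CH2:6]=[CH:5]C` has a double bond between C5 and C6. C5 carries a methyl group and one hydrogen, and C6 is an unsubstituted methylene end. The other partner, `[CH3:4][N@@H+:3]([O-:1])O`, is built around N3, which bears a formal positive charge and four substituents: a hydrogen, a hydroxyl group, the methyl carbon C4 and the oxygen O1, which holds the formal negative charge. In the product `C[CH:5]([CH3:4])[CH2:6][O:1][NH:3]O` the oxygen O1 is attached to C6, the methyl carbon C4 sits on C5, and N3 keeps its hydrogen, its hydroxyl group and O1.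

From this the list of changes can be read. C5-C4 forms. C6-O1 forms. C4-N3 breaks, so the methyl group leaves nitrogen and ends on carbon. C5-C6 drops to a single bond. The reacting atoms O1, N3, C4, C5 and C6 form a ring of five atoms at the transition state.

Three things are open. Do the bonds change in one go or in separate phases? Does the bond to nitrogen give way ahead of the new bond to oxygen, or the other way round? And where on the path does the top of the climb sit, and how high is it?

Two conventions are needed for the walk along the path. For the energies, what follows is electronic energy at B3LYP-D3(BJ)/def2-SVP in the gas phase wherever nothing else is named, with each barrier counted from the complex of the two partners. For the bonds, by bond order is meant the Wiberg bond order in the IAO basis, by charge the IAO charge.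

Begin at the reactant end and look at the two contacts between the partners and at the methyl group's bond to nitrogen: at 1% of the stretch of the path in which the bonds change the electronic energy at B3LYP-D3(BJ)/def2-SVP in the gas phase is 24.9 kcal/mol above the complex of the two partners, with C5-C4 at 2.84 Å (bond order 0.02), C6-O1 at 2.37 Å (0.05), C4-N3 at 1.65 Å (0.83).

The next thing to locate is the top of the climb. In the calculation, the transition state lies at 57% of the stretch of the path in which the bonds change. By that measure, judged by how far the bond changes have come, the transition state is central.

Now move beyond the top and look at the same three bonds again, with attention to what is left between the methyl carbon and nitrogen and to what has been built on the alkene carbons: at 75% of the stretch of the path in which the bonds change the electronic energy at B3LYP-D3(BJ)/def2-SVP in the gas phase is 51.9 kcal/mol above the complex of the two partners, with C5-C4 at 2.03 Å (bond order 0.76), C6-O1 at 1.89 Å (0.60), C4-N3 at 2.31 Å (0.13).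

On the question of phases, along the path the bonds change in one stage. On the question of sequence for the nitrogen and oxygen bonds, along the path C4-N3 changes before C6-O1. The markers of progress for these two are that C4-N3 reaches half of its change at 45% of the stretch of the path in which the bonds change, and that C6-O1 reaches half of its change at 66% of that stretch.

What remains is the height of the climb. The path has a barrier of 62.6 kcal/mol in electronic energy above the complex of the two partners at B3LYP-D3(BJ)/def2-SVP in the gas phase. A single-point energy on the same geometries yields a barrier of 71.6 kcal/mol in electronic energy above the complex of the two partners at ωB97M-V/def2-TZVP//B3LYP-D3(BJ)/def2-SVP in the gas phase.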